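The two partners are `CC(=O)[N-:5][N+:2](C)=[CH2:9]` and `CNC(=O)[CH:7]=[CH2:1]`. In the first, the methylene carbon C9 is drawn with a double bond to N2, which carries a methyl group and a formal positive charge. N2 is bonded to N5, which carries the formal negative charge and an acetyl group. In the second partner, the terminal methylene carbon C1 is drawn with a double bond to C7, and C7 bears the methylamide carbonyl group.

The product is `CNC(=O)[C@@H:7]1[CH2:9][N:2](C)[N:5](C(C)=O)[CH2:1]1`. Its ring has five members: C7, C9, N2, N5 and C1. Two bonds form: C9-C7 is a new bond from the methylene end of the first partner to the amide-bearing carbon, and N5-C1 is a new bond from the acylated nitrogen to the terminal carbon of the alkene. C9-N2 drops to a single bond, and C7-C1 drops to a single bond. The formal charges on N2 and N5 are gone in the product. The shape of the transition state is endo, with the methylamide carbonyl group s-cis to the reacting C7-C1 double bond.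

What is open? Does the ring close in a single pass, or is there a stop on the way? Where on the path does the transition state lie, and how high is it? How long are the two new bonds at different places along the way?

On the number of stages, the path runs in one stage.

To follow the two new bonds, a measure is needed: bond orders are Wiberg bond orders in the IAO basis. For the energies, the level is B3LYP-D3(BJ)/def2-SVP in the gas phase and the energies are given in electronic energy, unless something else is named; a barrier is counted from the complex of the two partners.

The thing to look at on the reactant side of the path is the pair of gaps that must close, C9 to C7 and N5 to C1. In the calculation, at 24% of the stretch of the path in which the bonds change the electronic energy at B3LYP-D3(BJ)/def2-SVP in the gas phase is 3.3 kcal/mol above the complex of the two partners, with C9-C7 at 2.60 Å (bond order 0.13), N5-C1 at 2.28 Å (0.21).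

Where is the top of the path? The answer from the computed path is that the transition state lies at 42% of the stretch of the path in which the bonds change. Judged by how far the bond changes have come, the transition state is early.

How high is that top? The path's own energy profile has a barrier in electronic energy above the complex of the two partners at B3LYP-D3(BJ)/def2-SVP in the gas phase that comes to 4.5 kcal/mol. A single-point energy on the same geometries yields a barrier in electronic energy above the complex of the two partners at ωB97M-V/def2-TZVP//B3LYP-D3(BJ)/def2-SVP in the gas phase that comes to 7.4 kcal/mol.

How far along the stretch does each new bond reach its midpoint? For the carbon-carbon bond, C9-C7 is half changed at 61% of the stretch of the path in which the bonds change. For the nitrogen-carbon bond, N5-C1 is half changed at 55% of that stretch.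

What remains is the product end, where the five ring atoms are joined and the lengths of the two new bonds are the thing to read. There, at 99% of the stretch of the path in which the bonds change the electronic energy at B3LYP-D3(BJ)/def2-SVP in the gas phase is 29.9 kcal/mol below the complex of the two partners, with C9-C7 at 1.66 Å (bond order 0.90), N5-C1 at 1.56 Å (0.92).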